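`CC(=O)[N-:1][N+:9](C)=[CH2:6].CC(=O)[C:7]#[CH:2]`

The bonds at stake are C6-C7, N1-C2, C6-N9 and C7-C2, and what has to be made and broken among them is read from the structures: `CC(=O)[N-:1][N+:9](C)=[CH2:6].CC(=O)[C:7]#[CH:2]>>CC(=O)[N:1]1[N:9](C)[CH2:6][C:7](C(C)=O)=[CH:2]1`. The step drawn here, read from left to right, is a 1,3-dipolar cycloaddition of an azomethine imine to an alkyne. The left side holds two molecules. The azomethine imine carries its formal charges on two neighbouring nitrogens: N1 has the negative charge and an acetyl group, N9 has the positive charge and a methyl group, and C6 is a methylene end, double-bonded to N9. The second molecule is a terminal alkyne: C2 carries one hydrogen, and C7, joined to C2 by the triple bond, carries an acetyl group. The right side holds one molecule, a five-membered ring with no formal charges. Two bonds form between the partners. C6-C7 joins the methylene end to the alkyne carbon that bears the acetyl group, and N1-C2 joins the negatively charged nitrogen to the alkyne carbon that bears the hydrogen. No connection between atoms is cut; what is gone is multiple bonding. C6-N9 drops to a single bond, and C7-C2, a triple bond on the left, stands as a double bond on the right. For both reaction energies the reactant side's energy is taken off the product side's: a difference between the separate, relaxed molecules of the two sides; energies, geometries and harmonic frequencies alike come from B3LYP-D3(BJ)/def2-SVP, gas phase; in this class two molecules become one. This step has an electronic reaction energy of -73.4 kcal/mol; with zero-point energy it stands at -68.7 kcal/mol: a correction of +4.7 kcal/mol. The correction is a change in zero-point energy, the energy that every vibration keeps even at absolute zero: two molecules end as one, so free motion has turned into further vibrations, and the product side holds more zero-point energy. Over all 22,029 computed steps in which two molecules become one, whatever their class, none larger than 28 non-hydrogen atoms, around a median of +4.5 kcal/mol, four in five of the corrections lie from +3.4 kcal/mol to +5.6 kcal/mol; so a step of no known class is estimated by its electronic reaction energy plus 4.5 kcal/mol, with 1.1 kcal/mol as the margin. That count is mostly of cycloadditions, though, and a whole class of any kind can lie outside its margin. For the 137 steps counted in this class alone the correction has a median of +4.4 kcal/mol and spans +4.0 kcal/mol to +4.7 kcal/mol in four cases of five; this step's own correction lies at the upper end of that range. The class's rule gives a further step's reaction energy with zero-point energy as its electronic reaction energy plus 4.4 kcal/mol, give or take 0.4 kcal/mol, that range's farthest reach from its median; the two margins come from how far the corrections scatter; the error of the level itself is in neither. Here the rule by the count of molecules yields -68.9 kcal/mol and the calculation -68.7 kcal/mol: a gap of 0.2 kcal/mol, inside that rule's margin of 1.1 kcal/mol. By the class's rule the estimate is -73.4 kcal/mol plus 4.4 kcal/mol, or -69.0 kcal/mol: a gap of 0.3 kcal/mol to the computed -68.7 kcal/mol, inside that rule's margin of 0.4 kcal/mol; of the two the rule by the count of molecules lands nearer.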